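The forecaster thought at once of a double loss from one carbon. In `COC1C[O:9][CH2:7]1` the ring atom C7 carries H7a and H7b and is bonded to the ring oxygen O9. As drawn, C7-H7a breaks, C7-H7b breaks and H7a-H7b forms, and the three atoms C7, H7a and H7b make up the small ring of the transition state. The products are `CO[C@H]1[C-]=[O+]C1` and `[H][H]`.

What would have to be known to guess the cost? The forecaster reasoned that two strong bonds from carbon to hydrogen are given up while only one bond between the hydrogens is won. It expected the oxygen next to the bare carbon to ease that cost only in part. The forecaster concluded that the barrier should be very high.

What would the saddle point look like? The forecaster pictured an unsymmetrical arrangement, with one hydrogen expected to be largely gone while the other would still be tethered to C7. It expected the bond between the two hydrogens to be almost complete there and only slightly stretched. The forecaster judged that the transition state would be late, since it thought the bond changes would be largely done by then.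

Now to the calculation, and the geometry is the thing to ask about at the start. How long are the two bonds from C7 to hydrogen before anything happens? The calculation gives C7-H7a measuring 1.11 Å at the reactant end of the path and C7-H7b measuring 1.10 Å. Where do the three reacting distances stand at the saddle point? The calculation puts H7a-H7b at 0.95 Å and C7-H7a at 1.28 Å and C7-H7b at 1.86 Å at the transition state. For the two bonds to carbon, C7-H7b at the transition state, 1.86 Å, is longer than C7-H7a, 1.28 Å. What length does the new bond reach in the end? The calculation gives H7a-H7b measuring 0.76 Å at the product end of the path.

Distances alone leave open how much bonding remains. A convention is needed here: by bond order is meant the Wiberg bond order in the IAO basis, by charge the IAO charge, at B3LYP-D3(BJ)/def2-SVP. The calculation then gives H7a-H7b with a bond order of 0.40 at the transition state, C7-H7a with a bond order of 0.55 and C7-H7b with a bond order of 0.47. And the bond to oxygen? The calculation shows C7-O9 with a bond order of 1.24. How far has the whole change come? By the calculation, on average the three forming and breaking bonds stand at 45% of their change in bond order. As for the course of the path, along the path the bonds change in one stage.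

How high is the climb? A second convention comes in: what follows is electronic energy at ωB97M-V/def2-TZVP on geometries from B3LYP-D3(BJ)/def2-SVP in the gas phase wherever nothing else is named, with each barrier counted from the minimum at the reactant end of the path. The calculation gives a barrier of 91.7 kcal/mol in electronic energy above the minimum at the reactant end of the path at ωB97M-V/def2-TZVP//B3LYP-D3(BJ)/def2-SVP in the gas phase. For the step as a whole it gives a reaction energy of 75.2 kcal/mol in electronic energy between the minima at the two ends of the path at ωB97M-V/def2-TZVP//B3LYP-D3(BJ)/def2-SVP in the gas phase.

The guesses can now be taken one by one. On the height: the blind forecast of 88.0 kcal/mol for the barrier in electronic energy above the minimum at the reactant end of the path at ωB97M-V/def2-TZVP//B3LYP-D3(BJ)/def2-SVP in the gas phase came out 3.7 kcal/mol too low. On the bond between the hydrogens: the blind forecast of 1.00 Å for H7a-H7b at the transition state came out 0.05 Å too long, which counts as a hit. On the tethered hydrogen: the forecast of 1.45 Å for C7-H7a came out 0.17 Å too long. On the place of the saddle point along the path: the blind forecast that the transition state would be late does not hold: this is a central transition state.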